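The bonds to make and break stand in `C[C:2]#[N+:7][C-:5](c1c(F)c(F)c(F)c(F)c1F)[CH:8]=[CH2:4]>>C[C:2]1=[N:7][C:5](c2c(F)c(F)c(F)c(F)c2F)=[CH:8][CH2:4]1`: C2-C4 forms, and no pair of atoms joined on the left is parted on the right. As drawn, from left to right, this step is a 1,5-electrocyclisation of a C-vinyl nitrile ylide. The reactant is an open chain that runs C2, N7, C5, C8, C4. C2 carries a methyl group and is triply bonded to N7, which bears a formal positive charge. C5 bears the formal negative charge and has two substituents besides N7: a pentafluorophenyl ring and the vinyl group made up of C8 and C4. That aryl ring carries fluorine at all five free positions. C8 carries one hydrogen, and C4, the terminal carbon of the vinyl group, carries two. The product is a five-membered ring of C2, N7, C5, C8 and C4, and no atom in it bears a formal charge. The new bond C2-C4 joins the two ends of the chain. On the product side, C2-N7 is a double bond, and C2 has three neighbours: the methyl carbon, N7 and C4. C8-C4 drops to a single bond, which leaves C4 as a methylene carbon between C2 and C8. C5-C8 rises to a double bond, and C5 has N7, C8 and the pentafluorophenyl ring as its three neighbours. N7 has two neighbours in the product, C2 and C5. Only the level of the energy changes: the geometries are those of B3LYP-D3(BJ)/def2-SVP; electronic energies in the gas phase are used throughout; reaction energies are differences between the reactant and the product, each at its lowest located minimum. At B3LYP-D3(BJ)/def2-SVP this step's reaction energy is -41.8 kcal/mol; at B3LYP-D3(BJ)/def2-TZVP it is -41.3 kcal/mol: the reaction energy shifts by +0.5 kcal/mol. For this class (99 counted steps), the median shift is +1.2 kcal/mol, with eight of ten between +0.6 kcal/mol and +1.9 kcal/mol; this step, one of those counted, lies under that span. On a further step of the class, add 1.2 kcal/mol to its reaction energy at B3LYP-D3(BJ)/def2-SVP to estimate the one at B3LYP-D3(BJ)/def2-TZVP, allowing 0.7 kcal/mol, as far as that span reaches from the median; the margin is on the shift between the two levels alone, not on how accurate either level is. This step by the rule: -41.8 kcal/mol plus 1.2 kcal/mol comes to -40.6 kcal/mol; the calculation at B3LYP-D3(BJ)/def2-TZVP has -41.3 kcal/mol; the difference, 0.7 kcal/mol, is inside the margin; since the margin is the span's longer side, a step beyond the end nearer the median can still lie inside it. On the same geometries the more reliable ωB97M-V/def2-TZVP gives this step a reaction energy of -51.7 kcal/mol.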